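The forecaster had the two drawn structures, the list of bonds that change, and the method to be used. It had no number from the calculation, no geometry of the saddle point and no energy.

The reactant is `[H]/N=[CH:4]\[O:7]/[C:6](O)=[CH:5]/C` and the product is `[H]/N=[CH:4]\[CH:5](C)[C:6](O)=[O:7]`. In the reactant the imine carbon C4 hangs on the oxygen O7, and O7 sits on C6, which also bears a hydroxyl group and is drawn with a double bond to C5. C5 carries a methyl group. In the product C4 is bonded to C5, and C6 with its two oxygens is a carboxylic acid group. Between the two pictures C4-O7 breaks and C4-C5 forms. C6-C5 drops to a single bond, and C6-O7 rises to a double bond. The four reacting atoms C4, O7, C6 and C5 make a ring of four at the transition state.

From these structures the forecaster reasoned that a shift around a ring of four atoms should have poor orbital overlap, so that the barrier should be high. It thought that the imine group on the migrating carbon would help somewhat by taking up and giving back electron density. It also expected the hydroxyl and methyl groups to push electron density into the enol, which should bring the barrier down a little but should leave the step hard. On the geometry, the forecaster argued that the product should be strongly favoured, which should pull the transition state toward the reactant side. It reasoned against this that the small ring should keep both partial bonds at C4 stretched to similar lengths, with the breaking bond expected to be somewhat shorter than the forming one. The forecaster concluded that the transition state would be central.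

Now the geometry of the saddle point. The calculation gives 1.88 Å for C4-O7 and 2.26 Å for C4-C5 at the transition state. A word on definitions: the bond orders are of Wiberg's kind, in the IAO basis and the charges are IAO charges, at B3LYP-D3(BJ)/def2-SVP on the data set's geometries. The calculation puts C4-O7 with a bond order of 0.37 at the transition state and C4-C5 with a bond order of 0.26. On how far each has come: C4-O7 stands at 64% of its change in bond order, and C4-C5 stands at 26% of its change in bond order. For the pair, the two forming and breaking bonds have made 45% of their change in bond order on average. The other two sides of the ring come out as C6-C5 with a bond order of 1.34 and C6-O7 with a bond order of 1.24. The charges in the calculation are a charge of 0.20 e on C4, a charge of -0.28 e on C5 and a charge of -0.52 e on O7.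

Next the energies, and a convention for them: what follows is electronic energy at B3LYP-D3/TZVP in the gas phase wherever nothing else is named, with each barrier counted from the reactant as the data set optimised it on its own. The saddle point and the energies, at B3LYP-D3/TZVP, come from the RGD1 data set, which assigned the saddle point to this reaction with a trained classifier and reports no path followed from it at a DFT level; ours, on the data set's geometries, are the bond orders and charges, at B3LYP-D3(BJ)/def2-SVP. The data set lists this step in the opposite direction: the side told here as the reactant is the one that it lists as the product, and the barrier told here is counted from the data set's own energies of the saddle point and of that side. For the climb the calculation gives a 44.3 kcal/mol barrier in electronic energy at B3LYP-D3/TZVP in the gas phase (above the reactant as the data set optimised it on its own). Between the two sides it gives a -26.8 kcal/mol reaction energy in electronic energy at B3LYP-D3/TZVP in the gas phase (between the molecules of the two sides, each as the data set optimised it on its own). For the way back it gives a reverse barrier of 71.1 kcal/mol in electronic energy at B3LYP-D3/TZVP in the gas phase (above the product as the data set optimised it on its own).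

That leaves the verdicts, item by item. On the barrier: the blind forecast of 40.0 kcal/mol for the barrier in electronic energy at B3LYP-D3/TZVP in the gas phase (above the reactant as the data set optimised it on its own) was 4.3 kcal/mol too low. On the breaking bond: the blind forecast of 1.90 Å for C4-O7 at the transition state was 0.02 Å too long, which counts as a hit. On the forming bond: the forecast of 2.05 Å for C4-C5 was 0.21 Å too short. On the position of the saddle point: the blind forecast that the transition state would be central holds: this is a central transition state.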